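Which bonds have to be made and broken among the labelled atoms of `COc1ccccc1[C:6]1([C:3](=O)[N:8]=[N+:1]=[N-:9])CC1>>COc1ccccc1[C:6]1([N:8]=[C:3]=O)CC1.[N:1]#[N:9]`? As drawn, from left to right, this step is a Curtius rearrangement.

Left side first, for my own later use. It is one molecule, an acyl azide. C6 is a quaternary carbon and a member of a three-membered ring, and its two ring neighbours are methylene carbons. Beyond the ring, C6 carries two substituents. One is a benzene ring with a methoxy group ortho to the point of attachment. The other is the carbonyl carbon C3, which has a double bond to an unlabelled oxygen and a single bond to N8. N8 opens the azide chain: N8 is double-bonded to N1, and N1 is double-bonded to N9. The formal charges are plus on N1 and minus on N9, and N9 is the terminal atom of the chain.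

Now the bookkeeping. One bond forms and two bonds break. C6 and N8 are both neighbours of C3 in the reactant, with no bond between them, and C6-N8 is the new bond. C6-C3 breaks, which separates the carbonyl carbon from the ring carbon. N8-N1 breaks, which cuts the azide chain in two. Two further bonds change order: C3-N8 rises to a double bond, and N1-N9 rises to a triple bond. The oxygen stays on C3 throughout, and C6 keeps its aryl group and both ring bonds.

New on the right is an isocyanate group on C6, with C3 now doubly bonded to both N8 and the oxygen. N1 and N9 are a separate second product, dinitrogen.

In this class one molecule passes through the saddle point; level, geometries and harmonic frequencies: B3LYP-D3(BJ)/def2-SVP; an ideal gas, 298.15 K, 1 atm; barriers count from the reactant at its lowest located minimum. The Gibbs free energy of activation is the electronic barrier plus the changes in zero-point energy and thermal enthalpy, plus the entropy term, which is minus the temperature times the change in entropy. The barrier goes from 39.9 kcal/mol in electronic energy to 35.9 kcal/mol in free energy: by -4.0 kcal/mol. By itself the entropy term is -1.4 kcal/mol: on one molecule's way to the saddle point, translation and nearly all rotation stay as they were. In the 220 reactions counted for this class the median correction is -3.6 kcal/mol, four in five from -4.9 kcal/mol to -3.1 kcal/mol; here it lies inside that range. For a further reaction of the class: its electronic barrier less 3.6 kcal/mol, margin 1.3 kcal/mol: enough in at least four of five counted reactions. Here: 39.9 kcal/mol less 3.6 kcal/mol leaves 36.3 kcal/mol, against 35.9 kcal/mol computed: 0.4 kcal/mol apart, inside the margin. On the same geometries the more reliable ωB97M-V/def2-TZVP gives this step an electronic barrier of 32.4 kcal/mol.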